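What can anyone know before a calculation? The forecaster had the structures, the bonds that change, the level, the medium and the question asked, and it had no number of the calculation. The reaction as drawn is `FC(F)(c1cc(ccc1)-c1ccc(NC(=O)c2nonc2[O-:5])cc1)F.C[CH2:9][Br:2]>>C(F)(F)(c1cc(ccc1)-c1ccc(NC(c2nonc2[O:5][CH2:9]C)=O)cc1)F.[Br-:2]`. The drawing shows an SN2 attack on an alkyl halide by an aryloxide. In the drawing, O5 carries the formal negative charge and sits on a carbon of the five-membered ring. The amide group stands on the neighbouring ring carbon. C9 is the methylene carbon of the bromoethane and bears Br2. O5-C9 forms and C9-Br2 breaks.

What, then, could be inferred from the drawing alone? The forecaster pictured O5 attacking C9 from the side opposite Br2. It reasoned that the anion would be a poor nucleophile, since its charge would be spread into the ring and stabilised by the amide carbonyl. The forecaster assumed that the methyl group on C9 would add a small cost. It expected the ion and the bromoethane to fall together through ion-dipole attraction, and that attraction should offset much of the intrinsic barrier. For an anion this delocalised, the saddle point was still expected to lie above the separated reactants. The forecaster judged the step to be mildly exothermic. With a weak nucleophile, it expected a fairly central transition state that leaned slightly late. From that picture it guessed a length for each of the two changing bonds.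

Each of these claims needs a number to test it. Both energies and geometries were produced by a neural network potential, OrbMol v2. The zero is the separated molecules, with gas-phase electronic energy, save where noted. How high does the saddle point stand? Computed, the step has a barrier of 10.7 kcal/mol. The blind guess of 7.0 kcal/mol for the barrier came out 3.7 kcal/mol too low. The path was followed from a single starting conformer.

What has to be known next is the shape of that saddle point. The three reacting atoms are arranged with O5-C9-Br2 at 169° in the transition state. Wiberg bond orders and charges are those of GFN2-xTB. How far have the two changing bonds come? The optimised structure carries O5-C9 with a bond order of 0.37 in the transition state, beside C9-Br2 with a bond order of 0.46. Has charge moved between the partners? The substrate has given up charge at the saddle point, and the bromoethane has taken up charge at the saddle point.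

The lengths remain, and they can be asked about one bond at a time. For C9-Br2, the calculation returns C9-Br2 at 1.97 Å at the path's reactant end, and the saddle point shows a C9-Br2 separation of 2.54 Å at the saddle point. The forecast of 2.42 Å for C9-Br2 proved 0.12 Å too short. And O5-C9? The product shows O5-C9 of length 1.48 Å at the path's product end, set beside O5-C9 measuring 1.95 Å at the transition state. The guess of 1.97 Å for O5-C9 turned out 0.02 Å too long. The potential was trained to match ωB97M-V in def2-TZVPD.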